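One bond has to be broken and none has to be made between new partners in `Br[C@H:3]1[CH:7]=[CH:4][CH2:2]1>>Br/[CH:3]=[CH:7]\[CH:4]=[CH2:2]`: C3-C2 breaks, and C3-C7, C7-C4 and C4-C2 change their order. As drawn, from left to right, this step is an electrocyclic ring opening of a cyclobutene.

The starting material is a bromocyclobutene, a four-membered carbon ring with one double bond, the one between C7 and C4. Going round the ring, the atoms run C3, C7, C4, C2 and back to C3. C3 carries the bromine and one hydrogen, and it is the one stereocentre as drawn. C2 is the methylene of the ring, with its two hydrogens and no substituent. C7 and C4 are the alkene carbons, each with one hydrogen. The two saturated ring carbons are neighbours, and C3-C2 is the bond between them. The bromine sits at one end of that bond, on the carbon joined to C7; the other end, C2, is joined to C4. Beyond the bromine the molecule has no substituent, no other heteroatom and no formal charge.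

C3-C2 breaks, and the ring is lost with it. C3-C7 rises to a double bond. C4-C2 rises to a double bond. C7-C4 drops to a single bond. The carbon-bromine bond stays where it is, and no hydrogen changes its carbon.

What is new in `[CH2:2]=[CH:4]/[CH:7]=[CH:3]\Br` is an open chain of four carbons with two double bonds: C3 is now an alkene carbon bearing the bromine and one hydrogen, with its stereocentre gone, C2 is a terminal methylene, and the bromine and C4 stand on the same side of the double bond at C3, as drawn.

Counted from the reactant at its lowest located minimum; in this class one molecule passes through the saddle point; all at B3LYP-D3(BJ)/def2-SVP, geometries and harmonic frequencies too, as an ideal gas at 298.15 K and 1 atm. From electronic to Gibbs free energy a barrier adds three changes: zero-point energy, thermal enthalpy, and entropy times minus the temperature. This reaction's barrier: 44.2 kcal/mol in electronic energy, 42.2 kcal/mol in free energy; the correction is -2.0 kcal/mol. 208 reactions of the class are counted: their median correction is -1.8 kcal/mol, and four of five run from -2.5 kcal/mol to -1.3 kcal/mol; here it lies inside that range. For a further reaction of the class: its electronic barrier less 1.8 kcal/mol, margin 0.7 kcal/mol: enough in at least four of five counted reactions. 44.2 kcal/mol less 1.8 kcal/mol leaves 42.4 kcal/mol; computed: 42.2 kcal/mol; the gap, 0.2 kcal/mol, lies inside the margin.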